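Here is the step: `O=C1CC/[N+:5](=[CH:4]/c2ccc(Br)cc2)[N-:7]1.C[CH:3]=[O:6]>>C[C@H:3]1[C@@H:4](c2ccc(Br)cc2)[N:5]2CCC(=O)[N:7]2[O:6]1`. I look at the reacting atoms. C4 carries one hydrogen and a para-bromophenyl group, and it is double-bonded to N5, which bears a positive charge. N5 is bonded to N7, which bears a negative charge. N7 is attached to the carbonyl carbon of its own ring. C3 carries a methyl group and one hydrogen, and it is double-bonded to O6. So C4-C3 forms and N7-O6 forms. C4-N5 drops to a single bond, and C3-O6 drops to a single bond.

The step drawn here, read from left to right, is a 1,3-dipolar cycloaddition of an azomethine imine to a carbonyl group. This way round is one of two ways in which these two partners could add; calculation alone does not settle which way such partners take in an experiment.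

The transition state of this path is exo. Now my questions. How high is its barrier? Which kind of energy do I quote? From which zero do I count? Where does the path end?

I fix the terms: unless something else is named, an energy here is an electronic energy at ωB97M-V/def2-TZVP on geometries from B3LYP-D3(BJ)/def2-SVP in the gas phase and a barrier is counted from the separated molecules. I begin with the bare electronic energy, where the calculation finds a barrier that comes to 26.2 kcal/mol above the separated molecules, in electronic energy at ωB97M-V/def2-TZVP//B3LYP-D3(BJ)/def2-SVP in the gas phase. Zero-point energy comes next, and with it I have a barrier that comes to 28.4 kcal/mol above the separated molecules, in electronic energy with zero-point energy at ωB97M-V/def2-TZVP//B3LYP-D3(BJ)/def2-SVP in the gas phase. The enthalpy of activation is the enthalpy difference between the saddle point and the starting molecules at a given temperature. For enthalpy I write down a barrier that comes to 27.3 kcal/mol above the separated molecules, in enthalpy at ωB97M-V/def2-TZVP//B3LYP-D3(BJ)/def2-SVP in the gas phase. Free energy is next, and the harmonic treatment brings a barrier that comes to 41.7 kcal/mol above the separated molecules, in free energy (harmonic, 1 atm) at ωB97M-V/def2-TZVP//B3LYP-D3(BJ)/def2-SVP in the gas phase. I take the low modes after Grimme and note a barrier that comes to 42.0 kcal/mol above the separated molecules, in free energy (low modes after Grimme, 1 atm) at ωB97M-V/def2-TZVP//B3LYP-D3(BJ)/def2-SVP in the gas phase.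

The standard state is the last thing I change. In the harmonic treatment I now note a barrier that comes to 39.8 kcal/mol above the separated molecules, in free energy (harmonic, 1 M) at ωB97M-V/def2-TZVP//B3LYP-D3(BJ)/def2-SVP in the gas phase. With the low modes after Grimme I note a barrier that comes to 40.2 kcal/mol above the separated molecules, in free energy (low modes after Grimme, 1 M) at ωB97M-V/def2-TZVP//B3LYP-D3(BJ)/def2-SVP in the gas phase.

Now the zero. So far I have counted from the separated molecules. The same saddle point also has a barrier that comes to 35.5 kcal/mol above the complex of the two partners, in electronic energy at ωB97M-V/def2-TZVP//B3LYP-D3(BJ)/def2-SVP in the gas phase. In free energy the same count brings a barrier that comes to 40.0 kcal/mol above the complex of the two partners, in free energy (harmonic, 1 atm) at ωB97M-V/def2-TZVP//B3LYP-D3(BJ)/def2-SVP in the gas phase.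

One gap between the two zeros remains for me to place. Counted from the complex of the two partners the barrier in electronic energy at B3LYP-D3(BJ)/def2-SVP in the gas phase is 11.3 kcal/mol higher than counted from the separated molecules. The depth of the complex is no sharp number here: in a double-zeta basis close partners borrow each other's basis functions, and that lowers both the complex and the transition state by a few kcal/mol against the separated molecules.

Where does the step lead? The path has a reaction energy that comes to 30.4 kcal/mol between the minima at the two ends of the path, in electronic energy at B3LYP-D3(BJ)/def2-SVP in the gas phase. It also has a reaction energy that comes to 21.1 kcal/mol between the minima at the two ends of the path, in electronic energy at ωB97M-V/def2-TZVP//B3LYP-D3(BJ)/def2-SVP in the gas phase.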